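`Br[C:4]#[N+:7][O-:1].COC[CH:6]=[S:8]`

What does exchanging the group on C4 do to the step in which the two molecules close a ring?

The single change is that group: bromo in one member, cyclopropyl in the other, with every other atom identical. The bromo member is drawn as `Br[C:4]#[N+:7][O-:1].COC[CH:6]=[S:8]>>COC[C@H:6]1[O:1][N:7]=[C:4](Br)[S:8]1`. The cyclopropyl member starts instead from `C1CC1[C:4]#[N+:7][O-:1]`, and its second reactant is unchanged. In both members the new bonds are C4-S8 and O1-C6, and the product holds a ring of five atoms: O1, N7, C4, S8 and C6. S8-C6 drops to a single bond, and C4-N7 is drawn triple in the reactant and double in the product. The group stands directly on C4, an atom that gains a bond. The other new bond, O1-C6, joins two atoms that carry no part of the group.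

This leaves three questions. How high is the barrier in each member? What happens at each new bond at the transition state? Where does the step end?

Energies come first, and energies are given in electronic energy at ωB97M-V/def2-TZVP//B3LYP-D3(BJ)/def2-SVP in the gas phase and a barrier is counted from the separated molecules, unless something else is named. In the calculation, going from the cyclopropyl member to the bromo member raises the barrier in electronic energy above the separated molecules at ωB97M-V/def2-TZVP//B3LYP-D3(BJ)/def2-SVP in the gas phase by 1.1 kcal/mol, from 0.8 kcal/mol to 1.9 kcal/mol.

For the transition states, bond orders are Wiberg bond orders in the IAO basis, at B3LYP-D3(BJ)/def2-SVP. The bond to ask about at the outset is C4-S8, on the atom that carries the group. The two members are about the same in the mean share of their change in bond order that the two forming bonds have made and the share of its change in bond order that C4-S8 has made, all at the transition state.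

And what of O1-C6, the new bond between the two atoms that carry no part of the group? The share of its change in bond order that O1-C6 has made at the transition state of the cyclopropyl member, 25%, is larger than that at the transition state of the bromo member, 18%.

Within one member, the two new bonds can also be set against each other. At the transition state of the cyclopropyl member, O1-C6 and C4-S8 are about equally far along.

How evenly do the bonds change in each member? The synchronicity at the transition state of the bromo member, 0.93, is smaller than that at the transition state of the cyclopropyl member, 0.99.

Now the position of the saddle point on the path: the transition state is early in both members.

At the far end of the step stand the relaxed products, and the reaction energy in electronic energy between the separate, relaxed molecules of the two sides at ωB97M-V/def2-TZVP//B3LYP-D3(BJ)/def2-SVP in the gas phase for the bromo member, -56.1 kcal/mol, is lower than that for the cyclopropyl member, -51.0 kcal/mol.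

The barrier also has a second computed value for each member, and the barrier in electronic energy above the separated molecules at B3LYP-D3(BJ)/def2-SVP in the gas phase for the bromo member, -2.0 kcal/mol, is higher than that for the cyclopropyl member, -3.3 kcal/mol.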